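`COC(=O)O[C:3]1=[CH:6][C@H:9](C)[S:1](=O)(=O)[CH2:4]1>>COC(=O)O[C:3](/[CH:6]=[CH:9]/C)=[CH2:4].O=[S:1]=O`

`C[Si](C)(C)O[C:3]1=[CH:6][C@@H:9](C)[S:1](=O)(=O)[CH2:4]1>>C[Si](C)(C)O[C:3](/[CH:6]=[CH:9]/C)=[CH2:4].O=[S:1]=O`

One class holds both reactions shown: taken from left to right as drawn, either one is a cheletropic loss of sulfur dioxide from a 3-sulfolene to a diene.

Apart from the opposite configurations drawn at C9, the single change between the two structures is the group on C3: a methoxycarbonyloxy group in the methoxycarbonyloxy member, a trimethylsiloxy group in the trimethylsiloxy member. The hand drawn is arbitrary, as either enantiomer of a member gives the same products with the same reaction energy. On the left-hand side of each reaction stands one molecule, a five-membered ring of S1, C4, C3, C6 and C9, with a double bond between C3 and C6, two oxygens on S1 and a methyl group on C9. On the right-hand side stand two molecules: sulfur dioxide, which holds S1 and its two oxygens, and an open-chain diene that holds C3, C4, C6 and C9. In both members, C9-S1 breaks and C4-S1 breaks. C3-C4 rises to a double bond, C9-C6 rises to a double bond, and C6-C3 drops to a single bond. The changed group is bound through an oxygen to C3, an atom whose bonds change, on the left-hand side as on the right-hand side, where C3 stands between C4 and C6 in the diene. The atom beyond that oxygen is a carbonyl carbon in the methoxycarbonyloxy member and a silicon atom in the trimethylsiloxy member.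

Two reaction energies within 1.0 kcal/mol of each other are too close to call; otherwise the more negative one is named as the lower; a reaction energy is, for both members, the difference between the separate, relaxed molecules of the two sides, left-hand side subtracted from right-hand side; only the kind of energy changes; level and medium stay B3LYP-D3(BJ)/def2-SVP and the gas phase; the structures of reactants and products were optimised once, at B3LYP-D3(BJ)/def2-SVP, and their harmonic frequencies come from that level too; the zero-point-corrected energy of a molecule is its electronic energy together with what its harmonic vibrations hold at absolute zero.

The methoxycarbonyloxy member's reaction energy in electronic energy amounts to 6.4 kcal/mol, the trimethylsiloxy member's to 8.6 kcal/mol: the methoxycarbonyloxy member is lower in reaction energy by 2.2 kcal/mol.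

The reaction energies in the zero-point-corrected energy are 2.8 kcal/mol (the methoxycarbonyloxy member) and 4.6 kcal/mol (the trimethylsiloxy member), so that the methoxycarbonyloxy member lies 1.8 kcal/mol lower.

On paper, the trimethylsiloxy member's reaction forwards and the methoxycarbonyloxy member's backwards add up to an exchange, whose energy is the trimethylsiloxy member's reaction energy less the methoxycarbonyloxy member's.

From electronic energy to the zero-point-corrected energy, -3.6 kcal/mol is the shift of the methoxycarbonyloxy member's reaction energy and -4.0 kcal/mol that of the trimethylsiloxy member's; with its sign, the difference is +2.2 kcal/mol before and +1.8 kcal/mol after the change, 0.4 kcal/mol apart.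

From 286 reactions of this class 406 pairs were formed and counted: 0.2 kcal/mol is the median size of a difference's change, 3.5 kcal/mol that of a reaction energy's shift; in eight pairs out of ten the change is 0.3 kcal/mol or less; ranking is possible in electronic energy for 299 pairs: in the zero-point-corrected energy the ranking comes out the same in 292, opposite in none, too close to call in 7; this pair is one of the pairs counted for the class.

On a further pair from this class, carry the difference in electronic energy over unchanged; eight times out of ten the difference in the zero-point-corrected energy lies within 0.3 kcal/mol of that; the lower member stays the lower in 292 of 299 pairs that can be ranked; a difference changes by 0.2 kcal/mol in the median, a reaction energy on its own shifts by 3.5 kcal/mol: at least twice as much; the counts compare one setting with the other and give no verdict on the harmonic treatment.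

The rule, applied to this pair, misses by 0.4 kcal/mol, outside the 0.3 kcal/mol allowed; and the methoxycarbonyloxy member keeps the lower reaction energy from electronic energy to the zero-point-corrected energy.

How often such an estimate holds was counted on some computed cases of the class; for further cases it may hold less often.

With the geometries unchanged, a better level, ωB97M-V/def2-TZVP, gives electronic reaction energies of +15.9 kcal/mol for the methoxycarbonyloxy member and +16.6 kcal/mol for the trimethylsiloxy member. By those values the two reaction energies are too close to rank. With zero-point energy, by the same corrections as above, they become +12.3 kcal/mol for the methoxycarbonyloxy member and +12.6 kcal/mol for the trimethylsiloxy member, so there the two reaction energies are too close to rank.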